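Question: for the exo cycloaddition of `C=C(F)C=O` with `C1=COCCC1`, how high is the barrier, and what does the figure depend on?

Start with the drawn structures. In `F[C:7](=[CH2:3])[CH:8]=[O:1]`, C7 carries the fluorine and stands between the methylene end C3 and the aldehyde carbon C8, which is doubly bonded to O1. In `C1CO[CH:9]=[CH:4]C1`, C9 is attached to the ring oxygen and is doubly bonded to C4, whose other neighbour is a ring methylene. In the product `F[C:7]1=[CH:8][O:1][C@@H:9]2OCCC[C@@H:4]2[CH2:3]1`, C3-C4 forms and O1-C9 forms. C7-C8 rises to a double bond. C3-C7, C8-O1 and C4-C9 each drop to a single bond. C9 ends between two oxygens. At the exo transition state the reacting atoms form a ring of six atoms.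

The forecaster reasoned that the fluorine and the carbonyl group make the first molecule a good electron acceptor. It reasoned that the ring oxygen of the second molecule pushes electron density toward the double bond, and that this push and pull should keep the climb under that of an all-carbon cycloaddition of unactivated partners. For the reaction energy, the forecaster argued that two pi bonds are traded for two sigma bonds, and that lost conjugation and the fused rings should temper the release.

For the energies a convention is needed: the level is ωB97M-V/def2-TZVP//B3LYP-D3(BJ)/def2-SVP in the gas phase and the energies are given in electronic energy, unless something else is named; a barrier is counted from the separated molecules. For the saddle point the calculation gives a barrier of 25.4 kcal/mol in electronic energy above the separated molecules at ωB97M-V/def2-TZVP//B3LYP-D3(BJ)/def2-SVP in the gas phase. Concerning this height, the blind forecast of 16.0 kcal/mol for the barrier in electronic energy above the separated molecules at ωB97M-V/def2-TZVP//B3LYP-D3(BJ)/def2-SVP in the gas phase was 9.4 kcal/mol too low. The two sides of the reaction are separated by a -32.6 kcal/mol reaction energy in electronic energy between the separate, relaxed molecules of the two sides at ωB97M-V/def2-TZVP//B3LYP-D3(BJ)/def2-SVP in the gas phase. The blind forecast of -21.0 kcal/mol for the reaction energy in electronic energy between the separate, relaxed molecules of the two sides at ωB97M-V/def2-TZVP//B3LYP-D3(BJ)/def2-SVP in the gas phase was 11.6 kcal/mol too high.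

Next, the starting point of the count. The two partners form a complex, and from it the same saddle point shows a barrier of 30.6 kcal/mol in electronic energy above the complex of the two partners at ωB97M-V/def2-TZVP//B3LYP-D3(BJ)/def2-SVP in the gas phase. At the level of the geometries, counted from the complex of the two partners the barrier in electronic energy at B3LYP-D3(BJ)/def2-SVP in the gas phase is 7.8 kcal/mol higher than counted from the separated molecules. One caution: in a basis of this size each partner borrows the other's basis functions once the two are close, which lowers the complex and the transition state by a few kcal/mol against the separated molecules (basis-set superposition).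

Then the level of theory. On the geometries optimised at B3LYP-D3(BJ)/def2-SVP, the saddle point's and those of the minima on both sides, the barrier in electronic energy above the separated molecules in the gas phase comes to 18.2 kcal/mol at B3LYP-D3(BJ)/def2-SVP, 25.2 kcal/mol at M06-2X/def2-TZVP, 16.5 kcal/mol at PBE0-D3(BJ)/def2-SVP and 25.4 kcal/mol at ωB97M-V/def2-TZVP. Against the geometry's own level, in electronic energy in the gas phase, the change from B3LYP-D3(BJ)/def2-SVP to M06-2X/def2-TZVP//B3LYP-D3(BJ)/def2-SVP raises the barrier, counted from the separated molecules, by 7.0 kcal/mol. For the other functional, in electronic energy in the gas phase, the change from B3LYP-D3(BJ)/def2-SVP to PBE0-D3(BJ)/def2-SVP//B3LYP-D3(BJ)/def2-SVP lowers the barrier, counted from the separated molecules, by 1.7 kcal/mol.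

Finally the medium. For acetonitrile, going from the gas phase to a conductor-like polarizable continuum model of acetonitrile at B3LYP-D3(BJ)/def2-SVP, in electronic energy, lowers the barrier, counted from the separated molecules, by 2.1 kcal/mol, and going from the gas phase to the SMD (solvation model based on density) continuum model of acetonitrile at B3LYP-D3(BJ)/def2-SVP, in electronic energy, lowers the barrier, counted from the separated molecules, by 2.2 kcal/mol. For toluene, going from the gas phase to a conductor-like polarizable continuum model of toluene at B3LYP-D3(BJ)/def2-SVP, in electronic energy, lowers the barrier, counted from the separated molecules, by 1.1 kcal/mol, and going from the gas phase to the SMD (solvation model based on density) continuum model of toluene at B3LYP-D3(BJ)/def2-SVP, in electronic energy, moves the barrier, counted from the separated molecules, by 0.6 kcal/mol, which counts as about the same.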